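`C1C[C@H:3]([CH3:5])[O:1]1`

Which bonds have to be made and broken among C3, C5 and H3 in `C1C[C@H:3]([CH3:5])[O:1]1>>C1C[C-:3]=[O+:1]1.[CH4:5]`? This step is classed by the bonds that change in it: a carbon-hydrogen bond forms, a carbon-carbon bond breaks, a carbon-hydrogen bond breaks and a carbon-oxygen single bond becomes a double bond; the other members are steps that start from one molecule, taken from two public data sets and computed anew, that share this pattern. The sorting looks at the changing bonds and at which of them share an atom, at nothing beyond in the molecule; the members hold up to 10 non-hydrogen atoms.

What do you have at the start? The reactant, `[CH3:5][C@H:3]1CC[O:1]1`, is a single neutral molecule, a methyloxetane: a four-membered ring of O1, C3 and two methylene carbons. C3 is a stereocentre. It is bonded to O1 and to one of the ring methylene carbons, and it also bears the hydrogen H3 and the methyl carbon C5. O1 has two single bonds, one of them to C3, and neither atom carries a formal charge.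

Where do H3 and C5 go? Both leave C3 in the same step. C3-H3 breaks, C5-C3 breaks, and C5-H3 forms, which gives methane, `C`. At the saddle point, three of the four named atoms form a ring, and the other labelled atom lies outside it.

And what is new in the other product, `[C-:3]1=[O+:1]CC1`? C3-O1 rises to a double bond within the four-membered ring. C3 now has a formal negative charge, and O1 has a formal positive charge.

Measured from the minimum at the reactant end of the path, the two barriers share one level, B3LYP-D3(BJ)/def2-SVP, which also gave geometries and harmonic frequencies; the gas counts as ideal, 1 atm, 298.15 K; in this class one molecule passes through the saddle point. To the electronic barrier are added the changes in zero-point energy and thermal enthalpy and the entropy term, which is minus the temperature times the change in entropy. This step's barrier: 86.5 kcal/mol in electronic energy, 80.7 kcal/mol in free energy; the correction is -5.8 kcal/mol. A lone molecule gives up neither its translation nor much of its rotation on the way up, so the entropy term stays small: -1.1 kcal/mol. Four in five of 199 counted steps of the class show a correction from -6.1 kcal/mol to -3.2 kcal/mol, median -4.2 kcal/mol; this step's correction lies inside that range. On a further step of the class take 4.2 kcal/mol off the electronic barrier and keep a margin of 1.9 kcal/mol: that held in at least four of five counted steps. For this step the median correction gives 82.3 kcal/mol, the computed barrier 80.7 kcal/mol: a gap of 1.6 kcal/mol, inside the margin.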